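`N(c1nc(cnc1)Oc1c[n:6]cc(c1)F)C(=O)c1cc(Cl)ccc1.[CH3:4][Cl:1]`

Step to work through: N6-C4 forms and C4-Cl1 breaks, in `N(c1nc(cnc1)Oc1c[n:6]cc(c1)F)C(=O)c1cc(Cl)ccc1.[CH3:4][Cl:1]>>[CH3:4][n+:6]1cc(Oc2nc(cnc2)NC(=O)c2cc(Cl)ccc2)cc(F)c1.[Cl-:1]`. As drawn, the step is a substitution of halide by the ring nitrogen of a pyridine-type ring.

Reading the drawing. N6 is the one nitrogen of the fluorinated six-membered ring, and in the reactant it has no substituent. Its two ring neighbours are both carbons bearing hydrogen; the ring carbons beyond those carry the fluorine and the ether oxygen. C4 is a methyl carbon, with three hydrogens and Cl1 as its only other substituent. In the product N6 carries a formal plus charge, and Cl1 stands alone as chloride with a formal minus charge. The rest of the substrate, the second ring with its two nitrogens and the amide joining it to the chlorophenyl ring, is drawn unchanged on both sides.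

Open questions for me: how long are N6-C4 and C4-Cl1 in the transition structure, how far has each bond changed there, which molecule hands over charge, and how high is the barrier?

Lengths. The computation returns C4-Cl1 of length 1.79 Å at the start of the path. The saddle point shows 1.89 Å for N6-C4 and 2.36 Å for C4-Cl1 at the saddle point. Beside these stands an N6-C4 distance of 1.47 Å at the product end of the path.

How far has each bond changed? Note for later: GFN2-xTB supplied the Wiberg bond orders and the charges. The two bonds carry a bond order of 0.43 for N6-C4 in the transition structure and a bond order of 0.49 for C4-Cl1.

Which molecule hands over charge? Here the substrate has given up charge at the saddle point, and the chloromethane has taken up charge at the saddle point.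

Now the height. Convention for these notes: the measure is gas-phase electronic energy, from the separated molecules, if nothing else is said. The structures and energies were produced by OrbMol v2, a neural network potential. The climb comes out as a barrier of 30.9 kcal/mol. The barrier comes from one initial conformer. The potential approximates ωB97M-V in def2-TZVPD.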